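Take the two amine oxides on the board, `CC(C)C[CH2:1][CH2:5][N+:9](C)(C)[O-:6]` and `C[N+:9](C)([O-:6])[CH2:5][CH2:1]C=O`. In both, N9 carries two methyl groups and O6, and it is bonded to the methylene carbon C5. Next to C5 stands C1, which bears H1. What differs? One group on C1: an isobutyl group in one member, a formyl group in the other. C1 is itself a reacting atom. You can see this in the step for the isobutyl member, `CC(C)C[CH2:1][CH2:5][N+:9](C)(C)[O-:6]>>CC(C)C[CH:1]=[CH2:5].C[N:9](C)[OH:6]`. H1-O6 forms, H1-C1 breaks, C5-N9 breaks, and C1-C5 rises to a double bond.

What would a forecaster say from the structures alone? The forecaster reasoned that the formyl group would make H1 markedly more acidic, since developing negative character at C1 would spread onto the carbonyl oxygen. It also expected the conjugation of the new alkene with the carbonyl to be partly present at the transition state. The forecaster thought that the isobutyl group would offer neither effect. The forecaster concluded that the formyl member would have the clearly lower barrier and guessed a size for the gap.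

Now to the calculation: the level is ωB97M-V/def2-TZVP//B3LYP-D3(BJ)/def2-SVP in the gas phase and the energies are given in electronic energy, unless something else is named; a barrier is counted from the reactant at its lowest located minimum. On the order of the two members, the blind forecast that the formyl member would have the lower barrier holds: the barrier in electronic energy above the reactant at its lowest located minimum at ωB97M-V/def2-TZVP//B3LYP-D3(BJ)/def2-SVP in the gas phase for the isobutyl member, 28.8 kcal/mol, is higher than that for the formyl member, 10.8 kcal/mol. The blind forecast of 6.0 kcal/mol for the gap by which the formyl member would lie below the other, both barriers taken in electronic energy above the reactant at its lowest located minimum at ωB97M-V/def2-TZVP//B3LYP-D3(BJ)/def2-SVP in the gas phase, came out 12.0 kcal/mol too small. Replace the isobutyl group on C1 by the formyl group, and the barrier in electronic energy above the reactant at its lowest located minimum at ωB97M-V/def2-TZVP//B3LYP-D3(BJ)/def2-SVP in the gas phase of the formyl member lies 18.0 kcal/mol below that of the isobutyl member.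

Now look at each transition state, bond by bond. By bond order is meant the Wiberg bond order in the IAO basis, by charge the IAO charge, at B3LYP-D3(BJ)/def2-SVP. Start with H1-C1, the bond on the changed atom: H1-C1 at the transition state of the formyl member, 1.40 Å, is longer than that bond at the transition state of the isobutyl member, 1.36 Å. What about H1-O6, the new bond to hydrogen? The calculation has H1-O6 measuring 1.26 Å at the transition state of the isobutyl member and H1-O6 measuring 1.23 Å at the transition state of the formyl member. And C5-N9, the bond to nitrogen? C5-N9 at the transition state of the formyl member, 1.63 Å, is shorter than that bond at the transition state of the isobutyl member, 2.07 Å.

How far has each bond come? At the transition state of the isobutyl member, H1-C1 and H1-O6 are about equally far along, and C5-N9 and H1-C1 are about equally far along at the transition state of the isobutyl member. Turn to the formyl member: H1-C1 and H1-O6 are about equally far along at the transition state of the formyl member. There, at the transition state of the formyl member, H1-C1 is further along than C5-N9, and at the transition state of the formyl member, H1-O6 is further along than C5-N9. Where do the two stand on the path? The transition state of the isobutyl member is central, and the transition state of the formyl member is early.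

What about the charges on the reacting atoms? Take the atom that carries the change: the charge on C1 at the transition state of the isobutyl member, -0.29 e, is more positive than that at the transition state of the formyl member, -0.40 e. Nitrogen is next: the charge on N9 at the transition state of the isobutyl member, 0.12 e, is more negative than that at the transition state of the formyl member, 0.23 e. Then the oxygen that takes up H1: the charge on O6 at the transition state of the formyl member, -0.52 e, is more negative than that at the transition state of the isobutyl member, -0.49 e.

And where does the step end? The reaction energy in electronic energy between the separate, relaxed molecules of the two sides at ωB97M-V/def2-TZVP//B3LYP-D3(BJ)/def2-SVP in the gas phase for the isobutyl member, 6.4 kcal/mol, and that for the formyl member, 7.0 kcal/mol, are about the same.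

And the C5-N9 distance at the transition state: does it go along with the barrier here?

In this pair the lower barrier in electronic energy above the reactant at its lowest located minimum at ωB97M-V/def2-TZVP//B3LYP-D3(BJ)/def2-SVP in the gas phase goes with the shorter C5-N9 distance at the transition state.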